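Start at the reactant end of the path, with the two molecules as drawn: `O=C1CC[N+:9](=[CH2:5])[N-:8]1.C[C:3]#[C:4]c1cccc(F)c1>>C[C:3]1=[C:4](c2cccc(F)c2)[N:8]2C(=O)CC[N:9]2[CH2:5]1`. As drawn, from left to right, this step is a 1,3-dipolar cycloaddition of an azomethine imine to an alkyne.

On the left stands a five-membered ring holding a carbonyl group, two methylene groups and two adjacent nitrogens. N9 carries the formal plus charge and a double bond out to the methylene carbon C5, while N8 carries the formal minus charge and is bonded to the carbonyl carbon. The partner on the right is an internal alkyne. Its carbon C3 bears a methyl group, and its carbon C4 bears a phenyl ring with fluorine at a meta position.

Two bonds form, C5-C3 and N8-C4, and these close a new ring through N9. In the same step C5-N9 drops to a single bond, and C3-C4 is drawn as a double bond on the right of the arrow, where the left shows a triple bond. So the methyl-bearing carbon ends up joined to the methylene carbon, and the aryl-bearing carbon to the nitrogen next to the carbonyl. The product holds two five-membered rings that share the nitrogen-nitrogen bond.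

A synthetic chemist asks plain things of a drawing like this: where the top of the climb sits, how high it is, and whether the two new bonds are made together. Unless the sentence names something else, read every energy as electronic energy at B3LYP-D3(BJ)/def2-SVP in the gas phase and every barrier as measured from the complex of the two partners. Bond orders are Wiberg bond orders in the IAO basis and charges are IAO charges.

Keep an eye on the two new bonds, C5-C3 and N8-C4. Once 25% of the stretch of the path in which the bonds change lies behind, the electronic energy at B3LYP-D3(BJ)/def2-SVP in the gas phase has come to 16.2 kcal/mol above the complex of the two partners; C5-C3 measures 2.20 Å (bond order 0.29), N8-C4 measures 2.53 Å (0.15).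

Where does the transition state lie? The transition state comes at 30% of the stretch of the path in which the bonds change. How high is that climb? The climb comes out as a 16.6 kcal/mol barrier above the complex of the two partners, in electronic energy at B3LYP-D3(BJ)/def2-SVP in the gas phase, beside a 20.4 kcal/mol barrier above the complex of the two partners, in electronic energy at ωB97M-V/def2-TZVP//B3LYP-D3(BJ)/def2-SVP in the gas phase.

Do the two new bonds change together, or one after the other? Along the path C5-C3 changes before N8-C4. C5-C3 reaches half of its change at 36% of the stretch of the path in which the bonds change, and N8-C4 reaches half of its change at 65% of that stretch. The path has a single stage.

How far have the bond changes come at the transition state? Judged by how far the bond changes have come at the transition state, 27% on average (under 40% early, over 60% late), the transition state is early; the per cent of the stretch says where it lies on the way, which is another measure.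

Look again at C5-C3 and N8-C4. Once 98% of the stretch of the path in which the bonds change lies behind, the electronic energy at B3LYP-D3(BJ)/def2-SVP in the gas phase has come to 26.0 kcal/mol below the complex of the two partners; C5-C3 measures 1.52 Å (bond order 0.98), N8-C4 measures 1.52 Å (0.96). At 98% of that stretch the path is not yet at its end: the energy there lies 20.6 kcal/mol above the minimum at the product end of the path. The calculation gives a reaction energy of -46.6 kcal/mol between the minima at the two ends of the path, in electronic energy at B3LYP-D3(BJ)/def2-SVP in the gas phase.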